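A: Read the groups off the drawing: `c12c(cccc2)nc(COc2[c:9]c(c(C)cc2)N(C(CCC(OC)=O)=O)C[CH:6]=[CH2:3])cc1>>c1c(OCc2ccc3ccccc3n2)[c:9]2c(N(C[C@@H:6]2[CH2:3])C(CCC(=O)OC)=O)c(c1)C`. C9 is the radical carbon of the arene. One neighbour of C9 is the ring carbon that bears the amide nitrogen, and the other is the ring carbon that bears the ether oxygen. That nitrogen also carries the allyl group and an acyl chain ending in a methyl ester. C6 is the inner alkene carbon of the allyl group, and C3 is its terminal methylene. A methyl group sits on the arene on the far side of the nitrogen-bearing carbon.

B: Which bonds change?

A: C6-C9 forms, and C3-C6 becomes a single bond.

B: What happens here is an attack of an aryl radical on an allyl group that closes a five-membered ring.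

B: What would one expect from the structures alone?

A: The forecaster reasoned that aryl radicals are very reactive. It reasoned that the closure trades an alkene pi bond for a strong carbon-carbon bond. The methyl group should place the allyl group near the radical centre, but it should also resist the flattening at nitrogen that the closure requires. The forecaster expected an early addition with a low barrier. The forming bond should stay long at the transition state.

B: How long are the two bonds there?

A: The optimised structure shows a C6-C9 distance of 2.32 Å at the transition state and C3-C6 at 1.34 Å in the transition structure. The guess of 2.31 Å for C6-C9 came out 0.01 Å too short.

B: And the bonds in the two neighbouring minima?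

A: The computation finds C3-C6 at 1.32 Å at the start of the path and C3-C6 at 1.48 Å at the product end. The new bond shows C6-C9 of length 1.52 Å in the path's last minimum.

B: How high is the barrier?

A: Numbers mean gas-phase electronic energy, measured from the path's first minimum. Behind both energies and geometries stands a neural network potential, OrbMol v2. The calculation finds a 2.0 kcal/mol barrier. The blind guess of 6.0 kcal/mol for the barrier came out 4.0 kcal/mol too high. The path began from one initial conformer.

B: Where does the step end?

A: The step comes out at a reaction energy of -35.7 kcal/mol from the first minimum to the last. The potential aims to copy ωB97M-V in def2-TZVPD.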